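We begin at the reactant end of the path, where every bond stands as drawn on the left of the arrow. The step on the board is `CC[N+:4](=[CH2:1])[O-:5].CC(=O)OCC[C:3]#[CH:2]>>CC[N:4]1[CH2:1][C:3](CCOC(C)=O)=[CH:2][O:5]1`.

On the left, N4 carries the ethyl group and a formal positive charge. C1 is a methylene end, double-bonded to N4, and O5 is bonded to N4 and bears a formal negative charge. In the second reactant, C3 and C2 share a triple bond. C2 is the terminal carbon with its hydrogen, and C3 carries a two-carbon chain that ends in the ester group.

The step drawn here, read from left to right, is a 1,3-dipolar cycloaddition of a nitrone to an alkyne.

Reading across the arrow, C1-C3 forms and O5-C2 forms. The new ring holds five atoms: C1, N4, O5, C2 and C3. C1-N4 drops to a single bond, and C3-C2 ends as a double bond. The formal charges on N4 and O5 are gone from the drawn product. The ethyl group stays on N4, and the ester group appears unchanged on both sides.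

The drawing alone leaves open how high the climb is and where the transition state stands on the path. For the numbers ahead, unless the sentence names something else, read every energy as electronic energy at B3LYP-D3(BJ)/def2-SVP in the gas phase and every barrier as measured from the complex of the two partners. By bond order is meant the Wiberg bond order in the IAO basis, by charge the IAO charge.

Now we take the atom pairs C1 with C3 and O5 with C2. In the calculation, 24% of the way along the stretch of the path in which the bonds change, the electronic energy at B3LYP-D3(BJ)/def2-SVP in the gas phase lies 13.6 kcal/mol above the complex of the two partners; C1-C3 measures 2.41 Å (bond order 0.15), O5-C2 measures 2.28 Å (0.16).

Where does the transition state lie? 42% of the stretch of the path in which the bonds change lies before the transition state.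

How high is that transition state? The calculation finds a barrier that comes to 16.6 kcal/mol above the complex of the two partners, in electronic energy at B3LYP-D3(BJ)/def2-SVP in the gas phase. Beside it stands a barrier that comes to 20.1 kcal/mol above the complex of the two partners, in electronic energy at ωB97M-V/def2-TZVP//B3LYP-D3(BJ)/def2-SVP in the gas phase.

How far have the two forming bonds come at the transition state? Early or late is judged here by the bond orders: on average the two forming bonds have come 32% of their way at the transition state (early under 40%, late over 60%), which makes it early; the place on the way, in per cent of the stretch, is a second measure.

Along the path the bonds change in one stage.

We return to C1-C3 and O5-C2, now on the other side of the transition state. On the computed path, 98% of the way along the stretch of the path in which the bonds change, the electronic energy at B3LYP-D3(BJ)/def2-SVP in the gas phase lies 28.9 kcal/mol below the complex of the two partners; C1-C3 measures 1.56 Å (bond order 0.96), O5-C2 measures 1.47 Å (0.98).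

The point at 98% of that stretch is not the path's end: its energy stands 12.3 kcal/mol above the minimum at the product end of the path. For the whole step the calculation gives a reaction energy of -41.2 kcal/mol between the minima at the two ends of the path, in electronic energy at B3LYP-D3(BJ)/def2-SVP in the gas phase.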